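Of the two lactones open to `O=C=CBr` and `O=CC(F)F`, which one has the lower barrier, and in what do the two transition states differ?

The answer starts from the structures. In `O=[C:4]=[CH:7]Br`, C7 carries the bromine and is double-bonded to C4, and C4 is double-bonded to its own oxygen. In `FC(F)[CH:8]=[O:1]`, C8 carries the difluoromethyl group and is double-bonded to O1. Each product is a four-membered lactone ring with the bromine and the difluoromethyl group on neighbouring ring carbons. Two new bonds close that ring: C7-C8 forms and C4-O1 forms. C7-C4 and C8-O1 each drop to a single bond. C4 keeps its oxygen as the carbonyl group of the lactone, C7 keeps its bromine and C8 keeps its difluoromethyl group.

Both paths make the same bonds, and each goes by the name of its product. One path, `O=[C:4]=[CH:7]Br.FC(F)[CH:8]=[O:1]>>O=[C:4]1[C@H:7](Br)[C@H:8](C(F)F)[O:1]1`, ends in the cis lactone `O=C1O[C@@H](C(F)F)[C@H]1Br`. The other, `O=[C:4]=[CH:7]Br.FC(F)[CH:8]=[O:1]>>O=[C:4]1[C@H:7](Br)[C@@H:8](C(F)F)[O:1]1`, ends in the trans lactone `O=[C:4]1[O:1][C@H:8](C(F)F)[C@H:7]1Br`. The two products differ in the configuration at C8 as drawn, with that at C7 the same. The bond orders are of Wiberg's kind, in the IAO basis, at B3LYP-D3(BJ)/def2-SVP, and they serve below as the measure of each forming bond.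

Three questions are open. How far have the forming bonds come at each transition state? How high is each barrier? And in which respects do the two transition states differ?

Take the cis lactone path. Its optimised saddle point has C7-C8 at 2.18 Å and C4-O1 at 1.96 Å at the transition state of the cis lactone path, and on average the two forming bonds stand at 30% of their change in bond order.

Now the trans lactone path. Here the optimised structure has C7-C8 at 2.12 Å and C4-O1 at 2.01 Å at the transition state of the trans lactone path, and on average the two forming bonds stand at 31% of their change in bond order. Where do these saddle points stand along their paths? The transition state is early in both paths.

The energies come next. What follows is electronic energy at ωB97M-V/def2-TZVP on geometries from B3LYP-D3(BJ)/def2-SVP in the gas phase wherever nothing else is named, with each barrier counted from the separated molecules. Set side by side in the calculation, from the trans lactone path to the cis lactone path the barrier in electronic energy above the separated molecules at ωB97M-V/def2-TZVP//B3LYP-D3(BJ)/def2-SVP in the gas phase goes up by 1.2 kcal/mol, from 17.3 kcal/mol to 18.5 kcal/mol. As for the verdict, the trans lactone path is favoured over the cis lactone path, of the paths computed.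

In what, then, do the two transition states differ? The new bond between the two carbons is the place to start: C7-C8 at the transition state of the trans lactone path, 2.12 Å, is shorter than that bond at the transition state of the cis lactone path, 2.18 Å. Then comes the new bond between carbon and oxygen: C4-O1 at the transition state of the cis lactone path, 1.96 Å, is shorter than that bond at the transition state of the trans lactone path, 2.01 Å. How evenly do the two forming bonds share the change at each saddle point? The synchronicity at the transition state of the trans lactone path, 0.86, is smaller than that at the transition state of the cis lactone path, 0.94. And does their mean progress set the two structures apart? The mean share of their change in bond order that the two forming bonds have made at the transition state of the trans lactone path, 31%, and that at the transition state of the cis lactone path, 30%, are about the same.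

The products have their own energies to compare. For the two lactones, the reaction energy in electronic energy between the separate, relaxed molecules of the two sides at ωB97M-V/def2-TZVP//B3LYP-D3(BJ)/def2-SVP in the gas phase on the cis lactone path, -38.8 kcal/mol, is higher than that on the trans lactone path, -40.2 kcal/mol. A second pair of barriers stands beside the first: the barrier in electronic energy above the separated molecules at B3LYP-D3(BJ)/def2-SVP in the gas phase on the trans lactone path, 13.2 kcal/mol, is lower than that on the cis lactone path, 14.5 kcal/mol.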